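Reactant end of the path, every bond still as drawn; the whole step to keep in front of me is `COc1ccc([C:10]2=[CH:5][C:7](=[O:6])[C:9](=[O:4])[N:1]2C)cc1>>COc1ccc(/[C:10]([CH:5]=[C:7]=[O:6])=[N:1]\C)cc1.[C-:9]#[O+:4]`. As drawn, from left to right, this step is a loss of carbon monoxide from a pyrrole-2,3-dione to an imidoylketene.

Reactant first, read straight off the drawing. It is one molecule, built on a five-membered ring of N1, C9, C7, C5 and C10. Walking round it: N1 is bonded to C9 and to C10, and it carries a methyl group. C9 is a carbonyl carbon with O4 on it, and it sits between N1 and C7. C7 is another carbonyl carbon, with O6 on it, and it joins C9 to C5. C5 carries one hydrogen and is double-bonded to C10. C10 is bonded back to N1 and carries the para-methoxyphenyl group. So the two carbonyl groups stand side by side, with C9 and C7 directly bonded.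

Now the other end, which has two molecules. One is C9 and O4 alone, drawn with a triple bond and formal charges, minus on C9 and plus on O4. The other is an open chain: the methyl group on N1, N1 double-bonded to C10, C10 bearing the para-methoxyphenyl group, then C5 with its hydrogen, then C7 and O6 as the ketene end.

What has to change? Two bonds break, N1-C9 and C9-C7. Both are ring bonds at C9, so the ring opens and C9 leaves with O4. No new connection between atoms appears. The rest is bond order along the chain. N1-C10 rises to a double bond. C7-C5 rises to a double bond. C5-C10 drops to a single bond. C9-O4 goes from the double bond of the carbonyl group to the triple bond drawn in the product. C7-O6 is drawn double at both ends of the step, so I give it no word of change here.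

Groups at the reacting atoms: the para-methoxyphenyl group on C10, the methyl group on N1, the hydrogen on C5. C7 and C9 carry their oxygens. How far have N1-C9 and C9-C7 come at the saddle point, and where does that stand among steps of this class?

Counted from the minimum at the reactant end of the path, the energies are electronic, at B3LYP-D3(BJ)/def2-SVP in the gas phase; how far a bond has come is measured by the share made of its change in Wiberg bond order from end to end of the path. The step has a barrier of 46.0 kcal/mol and a reaction energy of +39.1 kcal/mol. The saddle point in numbers: N1-C9 2.08 Å (bond order 0.33) and C9-C7 2.32 Å (bond order 0.21). There the two breaking bonds have come 74% of their way on the mean; in its class, 49 steps computed alike, the median is 75% and eight of ten lie between 71% and 78%: this step lies inside that span. Cut in two at their median reaction energy, +39.7 kcal/mol, these steps part so: the less uphill half has its saddle points at a median of 73%, the other half at 75%: in this class the bonds have come less far at the saddle points of the less uphill steps; this step is of the less uphill half. Three classes computed alike, in the order of their median reaction energies, each with that median and with the median of how far the bonds have come at its saddle points: 145 steps of the kind a 1,3-dipolar cycloaddition of an azide to an alkyne: -66.6 kcal/mol, 22%; 195 steps of the kind a rearrangement of an isocyanide to a nitrile: -19.3 kcal/mol, 61%; this step's own class, 49 steps: +39.7 kcal/mol, 75%. On a next step of this step's class allow for 4 points to either side of the class's median: eight of ten or more of its steps lie within that; less far the less uphill that next step is. B3LYP-D3(BJ)/def2-SVP puts this step's reaction energy too high: on the same geometries ωB97M-V/def2-TZVP gives +30.0 kcal/mol. At ωB97M-V/def2-TZVP the median reaction energy for this step's class would be about +31 kcal/mol in place of +39.7 kcal/mol.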